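Question: which bonds are made and which are given up in `[N-:2]=[N+:7]=[O:1].COc1ccccc1C[C:3]#[CH:9]>>COc1ccccc1C[c:3]1[n:2][n:7][o:1][cH:9]1`? The step drawn here, read from left to right, is a 1,3-dipolar cycloaddition of nitrous oxide to an alkyne.

The bonds to be made are O1-C9 and N2-C3, and no bond breaks outright. Nitrous oxide is a chain of three atoms, N2, N7 and O1, drawn with two double bonds, a formal positive charge on the central N7 and a formal negative charge on N2; its two ends, O1 and N2, are the atoms that take up the new bonds. The alkyne has a terminal triple bond, C9-C3. C9 carries one hydrogen. C3 carries a methylene group that links it to a benzene ring, and that ring has a methoxy group on the carbon next to the one bearing the methylene group. O1-N7 drops to a single bond. C9-C3 is a triple bond on the left and a ring bond on the right. The product is a five-membered ring of O1, N7, N2, C3 and C9, with the methylene group on C3.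

No structure was relaxed in a solvent model: each such model acts on the gas-phase geometries as they are; each barrier stands above the separated molecules; the level is B3LYP-D3(BJ)/def2-SVP throughout, and the kind of energy is electronic. This step's barrier stands at 24.7 kcal/mol in a conductor-like polarizable continuum model of acetonitrile and at 23.7 kcal/mol in the SMD (solvation model based on density) continuum model of acetonitrile; the shift with the change of model is -1.0 kcal/mol. Taking the 99 counted steps of the class together, the barrier shifts by a median of -1.1 kcal/mol, in eight of ten steps by -1.2 kcal/mol to -0.7 kcal/mol; this step belongs to those counted and lies within that span. With a further step of the class in view, to get the barrier in the SMD model of acetonitrile, take 1.1 kcal/mol off the one in the conductor-like model of acetonitrile; the margin that goes with the estimate is 0.4 kcal/mol, the span's greatest distance from the median; no error of a continuum model is in that margin, only the spread of the shift. This step's barrier by the rule is 24.7 kcal/mol less 1.1 kcal/mol, which is 23.6 kcal/mol; computed in the SMD model of acetonitrile, the barrier is 23.7 kcal/mol; the gap, 0.1 kcal/mol, lies inside the margin; with nothing taken off the gap would be 1.0 kcal/mol.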